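Which way round does `[S-][N+]#Cc1ccccc1` add across the triple bond of `C#CBr`, and what barrier does each orientation have?

The answer starts from the groups on the reacting atoms. In `c1ccc([C:6]#[N+:3][S-:2])cc1` the phenyl ring sits on C6, N3 stands between C6 and S2, and as drawn N3 carries the positive formal charge and S2 the negative one. In `Br[C:4]#[CH:7]` the bromine sits on C4 and a hydrogen on C7, and these two carbons share the triple bond. The two ends of the first molecule, C6 and S2, can therefore meet the two alkyne carbons in two ways. Two bonds form on each path, and each product is a five-membered ring with sulfur and nitrogen side by side.

The substituted carbon at carbon path makes C6-C4 and S2-C7, as drawn in `c1ccc([C:6]#[N+:3][S-:2])cc1.Br[C:4]#[CH:7]>>Br[c:4]1[c:6](-c2ccccc2)[n:3][s:2][cH:7]1`, and ends at `Br[c:4]1[cH:7][s:2][n:3][c:6]1-c1ccccc1`, with the bromine on the ring carbon next to the phenyl-bearing carbon. The substituted carbon at sulfur path makes C6-C7 and S2-C4, as drawn in `c1ccc([C:6]#[N+:3][S-:2])cc1.Br[C:4]#[CH:7]>>Br[c:4]1[s:2][n:3][c:6](-c2ccccc2)[cH:7]1`, and ends at `Br[c:4]1[cH:7][c:6](-c2ccccc2)[n:3][s:2]1`, with the bromine on the ring carbon bonded to sulfur. On both paths, C4-C7 and C6-N3 are drawn as triple bonds in the reactants and as ring bonds in the products.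

The forecaster reasoned that C6-C4 would join two substituted centres and that this would cost energy. The forecaster argued that the long sulfur-carbon distance would tolerate the bromine. The forecaster thought that the inductive pull of bromine would make C4 the more electron-poor carbon and that this would suit attack by the nucleophilic sulfur end. The forecaster judged that both effects would point the same way. The forecaster expected that the substituted carbon at sulfur path would have the lower barrier.

Now the energies. Unless something else is named, barriers are counted from the separated molecules and given in electronic energy, in the gas phase, at ωB97M-V/def2-TZVP//B3LYP-D3(BJ)/def2-SVP. The blind forecast that the substituted carbon at sulfur path would have the lower barrier does not hold: the barrier in electronic energy above the separated molecules at ωB97M-V/def2-TZVP//B3LYP-D3(BJ)/def2-SVP in the gas phase on the substituted carbon at carbon path, 11.3 kcal/mol, and that on the substituted carbon at sulfur path, 11.9 kcal/mol, are about the same.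

What do the two saddle points look like? The optimised structures have C6-C4 at 2.39 Å and S2-C7 at 2.67 Å at the transition state of the substituted carbon at carbon path, and C6-C7 at 2.33 Å and S2-C4 at 2.75 Å at the transition state of the substituted carbon at sulfur path.

Now the verdict on the two barriers. The barrier in electronic energy above the separated molecules at ωB97M-V/def2-TZVP//B3LYP-D3(BJ)/def2-SVP in the gas phase of the substituted carbon at sulfur path and that of the substituted carbon at carbon path lie 0.6 kcal/mol apart, which counts as about the same. Set side by side, the substituted carbon at carbon path and the substituted carbon at sulfur path lie too close to name a winner.

What, then, can be said of the two saddle points beyond their distances? Bond orders come next, and the bond orders are of Wiberg's kind, in the IAO basis, at B3LYP-D3(BJ)/def2-SVP. How far have the new bonds come? The mean share of their change in bond order that the two forming bonds have made at the transition state of the substituted carbon at carbon path, 19%, and that at the transition state of the substituted carbon at sulfur path, 18%, are about the same. As for the place of the saddle point on the way from the reactants to the ring, the transition state is early in both paths.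

Does one new bond run in front of the other on either path? At the transition state of the substituted carbon at carbon path, S2-C7 and C6-C4 are about equally far along, and S2-C4 and C6-C7 are about equally far along at the transition state of the substituted carbon at sulfur path. On the synchronicity itself, the synchronicity at the transition state of the substituted carbon at sulfur path, 1.00, is larger than that at the transition state of the substituted carbon at carbon path, 0.90.

Turning from the saddle points to the finished rings, the reaction energy in electronic energy between the separate, relaxed molecules of the two sides at ωB97M-V/def2-TZVP//B3LYP-D3(BJ)/def2-SVP in the gas phase on the substituted carbon at carbon path, -89.9 kcal/mol, and that on the substituted carbon at sulfur path, -90.3 kcal/mol, are about the same. One further pair of barriers completes the answer: the barrier in electronic energy above the separated molecules at B3LYP-D3(BJ)/def2-SVP in the gas phase on the substituted carbon at carbon path, 7.8 kcal/mol, and that on the substituted carbon at sulfur path, 8.1 kcal/mol, are about the same.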